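`N#C[C:3]#[CH:6].C1CO[BH:9]O1`

The question is what the barrier of this step comes to in each kind of energy that can be quoted for one and the same saddle point.

In the alkyne, C3 carries the cyano group and is triply bonded to C6, which carries a hydrogen. In the borane, B9 carries H9 and two ring oxygens. The ring of the borane has five members: one boron, two oxygens and two carbons. The reaction as drawn is `N#C[C:3]#[CH:6].C1CO[BH:9]O1>>N#C/[CH:3]=[CH:6]/[B:9]1OCCO1`. On the right, C6 carries the boron ring and keeps its own hydrogen, while C3 carries the cyano group and the former H9. Two new bonds appear, C6-B9 and C3-H9, and B9-H9 is lost. C6-C3 is drawn triple on the left and double on the right. The step drawn here, read from left to right, is a hydroboration of an alkyne by a free monomeric borane, boron and hydrogen adding to one side over four centres.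

How high does the saddle point of this step lie, and what becomes of that number as one kind of energy replaces another? Energies are given in electronic energy at ωB97M-V/def2-TZVP//B3LYP-D3(BJ)/def2-SVP in the gas phase and a barrier is counted from the separated molecules, unless something else is named. On that footing the saddle point has a barrier that comes to 42.4 kcal/mol above the separated molecules, in electronic energy at ωB97M-V/def2-TZVP//B3LYP-D3(BJ)/def2-SVP in the gas phase.

What does the zero-point term do to this figure? With that term included, the step shows a barrier that comes to 42.0 kcal/mol above the separated molecules, in electronic energy with zero-point energy at ωB97M-V/def2-TZVP//B3LYP-D3(BJ)/def2-SVP in the gas phase. Taken as a shift, the barrier, counted from the separated molecules, moves by 0.4 kcal/mol when electronic energy with zero-point energy takes the place of electronic energy at B3LYP-D3(BJ)/def2-SVP in the gas phase: the two values count as about the same.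

The enthalpy of activation is the enthalpy of the saddle point minus the enthalpy of the starting molecules at a given temperature. Next comes a barrier that comes to 41.3 kcal/mol above the separated molecules, in enthalpy at ωB97M-V/def2-TZVP//B3LYP-D3(BJ)/def2-SVP in the gas phase. The barrier, counted from the separated molecules, falls by 1.1 kcal/mol when enthalpy takes the place of electronic energy at B3LYP-D3(BJ)/def2-SVP in the gas phase.

What does free energy make of the same saddle point? The calculation arrives at a barrier that comes to 52.6 kcal/mol above the separated molecules, in free energy (harmonic, 1 atm) at ωB97M-V/def2-TZVP//B3LYP-D3(BJ)/def2-SVP in the gas phase. The barrier, counted from the separated molecules, rises by 10.2 kcal/mol when free energy (harmonic, 1 atm) takes the place of electronic energy at B3LYP-D3(BJ)/def2-SVP in the gas phase.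

Does the treatment of the low modes touch this number? The other treatment gives a barrier that comes to 52.6 kcal/mol above the separated molecules, in free energy (low modes after Grimme, 1 atm) at ωB97M-V/def2-TZVP//B3LYP-D3(BJ)/def2-SVP in the gas phase.

And the standard state? The molar standard state brings a barrier that comes to 50.7 kcal/mol above the separated molecules, in free energy (harmonic, 1 M) at ωB97M-V/def2-TZVP//B3LYP-D3(BJ)/def2-SVP in the gas phase. The barrier, counted from the separated molecules, rises by 8.3 kcal/mol when free energy (harmonic, 1 M) takes the place of electronic energy at B3LYP-D3(BJ)/def2-SVP in the gas phase. With both changes in place, the step has a barrier that comes to 50.7 kcal/mol above the separated molecules, in free energy (low modes after Grimme, 1 M) at ωB97M-V/def2-TZVP//B3LYP-D3(BJ)/def2-SVP in the gas phase.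

Where does the step lead? The step shows a -50.2 kcal/mol reaction energy between the minima at the two ends of the path, in electronic energy at B3LYP-D3(BJ)/def2-SVP in the gas phase. The step has a -50.3 kcal/mol reaction energy between the minima at the two ends of the path, in electronic energy at ωB97M-V/def2-TZVP//B3LYP-D3(BJ)/def2-SVP in the gas phase.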